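The forecaster thought at once of a ring closure within a single conjugated chain. In `C[C-:9]=[N+:4]=[CH:7][N:1]=[C:5]=N` the atoms C9, N4, C7, N1 and C5 follow one another, C9 carries a methyl group and the formal negative charge, N4 carries the formal positive charge, and C5 is the central carbon of a cumulated unit that ends in an exocyclic nitrogen. The product `[H]/N=[C:5]1/[C:9](C)=[N:4][CH:7]=[N:1]1` is a five-membered ring with an exocyclic imine on C5. The one bond that forms is C5-C9.

The forecaster reasoned that the methyl group should make C9 a somewhat stronger nucleophile. It reasoned that C5 should be strongly electrophilic because two nitrogens pull on it. The exocyclic nitrogen was expected to bend out of line easily as C5 goes from linear to trigonal. The forecaster assumed that the two chain ends would already lie close to each other, so that the main cost should be the bending of the cumulene and the twisting of the chain into a cyclic arrangement. The forecaster judged that the closed ring should be considerably more stable than the charge-separated open chain, so that the step should be clearly exothermic. From that it inferred that the transition state should come before the midpoint of the change, with C5-C9 still long and the cumulene only partly bent. A closure of this kind was expected to cost a modest climb from the open reactant.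

The geometry of the saddle point comes next. The reacting atoms form a ring of five atoms there, and the path runs in one stage. The optimised structure has a C5-C9 distance of 2.39 Å at the transition state, to be set beside a C5-C9 distance of 1.51 Å at the product end of the path. On this length, the blind forecast of 2.20 Å for C5-C9 at the transition state was 0.19 Å too short.

How far the electrons have reorganised at that geometry is a separate question, and it needs a definition: charges are IAO charges and bond orders are Wiberg bond orders in the IAO basis, at B3LYP-D3(BJ)/def2-SVP. The new contact shows a C5-C9 bond order of 0.26 at the transition state. Along the chain the calculation finds a C5-N1 bond order of 1.63, a C7-N1 bond order of 1.29 and a C7-N4 bond order of 1.43. The two carbon termini can each be followed from the open chain to the saddle point. One terminus is C9 with a charge of -0.03 e at the reactant end of the path and then C9 with a charge of 0.03 e at the transition state. The other is C5 with a charge of 0.33 e at the reactant end of the path and then C5 with a charge of 0.28 e at the transition state. In terms of progress, C5-C9 has made 23% of its change in bond order. As to the position of the saddle point along the path, the blind forecast that the transition state would be early holds: the transition state is early.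

The energies remain, and their convention is stated once: energies are given in electronic energy at ωB97M-V/def2-TZVP//B3LYP-D3(BJ)/def2-SVP in the gas phase, unless something else is named, and a barrier is counted from the minimum at the reactant end of the path. Between open chain and ring the computed path has a reaction energy of -53.1 kcal/mol in electronic energy between the minima at the two ends of the path at ωB97M-V/def2-TZVP//B3LYP-D3(BJ)/def2-SVP in the gas phase. The closure itself has a barrier in electronic energy above the minimum at the reactant end of the path at ωB97M-V/def2-TZVP//B3LYP-D3(BJ)/def2-SVP in the gas phase that comes to 12.7 kcal/mol. The blind forecast of 11.0 kcal/mol for the barrier in electronic energy above the minimum at the reactant end of the path at ωB97M-V/def2-TZVP//B3LYP-D3(BJ)/def2-SVP in the gas phase was 1.7 kcal/mol too low, which counts as a hit.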